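Start with the groups on the reacting atoms in this drawing: `C1C(C)(C)C(=C(C)[C@H]([C@H]1O)O)/[CH:5]=[CH:3]/C(=O)C.[CH:7]1=[CH:4][CH:9]=[CH:1]C1.c1cccc(Nc2c(c(=O)c2Nc2ccccc2)=O)c1>>[C@@H:3]1([C@H:7]2[CH:4]=[CH:9][C@@H:1]([C@@H:5]1C1C(C)(C)C[C@@H]([C@@H](C=1C)O)O)C2)C(C)=O.c1c(Nc2c(Nc3ccccc3)c(c2=O)=O)cccc1`. C3 carries the acetyl group, and C5 carries the ring of the substrate. That ring is a cyclohexene with two hydroxyl groups and three methyl groups. In the cyclopentadiene, C1 and C7 are the two ring carbons joined to the methylene group, and C9 and C4 lie between them. The diphenylsquaramide stands unchanged on both sides of the arrow, with its two phenylamino groups. This is a Diels-Alder reaction of an unsaturated carbonyl compound with a squaramide beside it.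

Which bonds have to change? C5-C1 and C3-C7 form. C3-C5, C1-C9 and C4-C7 each drop to a single bond, and C9-C4 turns into a double bond.

What would you expect from the drawing? The forecaster was shown the structures, the bonds that change, the method and the questions, but no number. The forecaster reasoned that the squaramide would bind the ketone oxygen through its two nitrogen-hydrogen groups. It reasoned that the ketone would polarise the alkene and give C5 the largest acceptor coefficient. It reasoned that the binding should strengthen the imbalance between the two forming bonds. It argued that the ring on C5 would work against that imbalance by impeding the diene's approach. It expected C5-C1 to be the shorter forming bond, with a moderate gap to C3-C7. It expected the squaramide to lower the barrier. It expected the ring on C5 to raise the barrier by a similar or somewhat larger amount. The energies and geometries stem from the neural network potential OrbMol v2. The potential aims to copy ωB97M-V/def2-TZVPD. Energies and geometries both carry a correction from a small network trained on similar steps at the potential's target DFT level.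

What does the calculation find for those two distances? It gives C5-C1 of length 2.04 Å and C3-C7 at 2.37 Å at the saddle. The guess of 2.10 Å for C5-C1 proved 0.06 Å too long. On the second forming bond, the forecast of 2.45 Å for C3-C7 was 0.08 Å too long.

How far have the bonds changed at that point? GFN2-xTB supplied the bond orders, of Wiberg's kind. The two forming bonds show a C5-C1 bond order of 0.42 at the saddle point and a C3-C7 bond order of 0.22. The substrate's alkene has a C3-C5 bond order of 1.35. The diene carbons have a C1-C9 bond order of 1.39, a C9-C4 bond order of 1.41 and a C4-C7 bond order of 1.49.

How high is the step? Numbers mean gas-phase electronic energy, measured from the minimum on the reactant side; at the start of the path the molecules lie together as one complex. The calculation arrives at a 22.6 kcal/mol barrier. The blind forecast of 16.0 kcal/mol for the barrier ended up 6.6 kcal/mol too low. The start is one located arrangement of the partners, in one conformer, which need not be the lowest.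

And where does the step finish? The computed answer is a -10.8 kcal/mol reaction energy, from the first minimum to the last, with the products still together as one complex. Not drawn is a hydrogen bond at all three points, from a hydrogen on nitrogen of the diphenylsquaramide to a carbonyl oxygen (two bonds from C3). A hydrogen bond that is not drawn joins another hydrogen on nitrogen of the diphenylsquaramide to a carbonyl oxygen (two bonds from C3) at all three points. The carbonyl group on the alkene lies under the diene (endo), and the other approach is not told here.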